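Which bonds are made and broken in the step `CC(=O)N1[CH2:7][CH:1]=[C:6]([Si](C)(C)C)[CH2:3]1>>CC(=O)n1[cH:7][cH:1][c:6]([Si](C)(C)C)[cH:3]1.[H][H]`, and what is its reaction energy? One bond is made, H7-H3, and two are broken, H7-C7 and C3-H3. The step drawn here, read from left to right, is a loss of dihydrogen from a five-membered ring (a 1,4-elimination across the ring). The reactant is a dihydropyrrole: a five-membered ring of one nitrogen and four carbons, with an acetyl group on the nitrogen and a trimethylsilyl group on C6. C1-C6 is the one double bond of its ring. C7 and C3 are the two methylene carbons of the ring, both bonded to the nitrogen; H7 is one of the two hydrogens on C7, and H3 is one of the two hydrogens on C3. The two reacting carbons differ in their ring neighbour: C3 is bonded to C6, the carbon with the silyl group, and C7 is bonded to C1, which bears a hydrogen. The product side holds two molecules. One is dihydrogen, made of H7 and H3. The other is a pyrrole carrying the acetyl group on its nitrogen and the trimethylsilyl group on C6. In this ring C7-C1 rises to a double bond, C6-C3 rises to a double bond, and C1-C6 drops to a single bond. C7 and C3 each end with one hydrogen. A reaction energy here is the product side's energy less the reactant side's, taken between the separate, relaxed molecules of the two sides; in this class one molecule becomes two; a single level serves throughout, B3LYP-D3(BJ)/def2-SVP in the gas phase, for geometries and harmonic frequencies too. This step's reaction energy: 15.1 kcal/mol in electronic energy, 7.2 kcal/mol with zero-point energy; the correction is -7.9 kcal/mol. Every vibration keeps some energy even at absolute zero, its zero-point energy; one molecule ends as two, so some vibrations have turned into free motion, and the product side holds less zero-point energy. Leaving the class aside and counting all 8,144 computed steps in which one molecule becomes two, none larger than 24 non-hydrogen atoms, the corrections centre on a median of -3.8 kcal/mol, with four in five between -5.0 kcal/mol and -2.4 kcal/mol; without a class to go by, the estimate is the electronic reaction energy less 3.8 kcal/mol, give or take 1.4 kcal/mol. Among 210 counted steps of this class the median correction is -7.7 kcal/mol; -8.9 kcal/mol to -7.6 kcal/mol holds four in five; this step's own correction lies inside that range. To estimate the reaction energy with zero-point energy of a further step of this class, take 7.7 kcal/mol off its electronic reaction energy and allow 1.2 kcal/mol, that range's farthest reach from its median; both margins are on the correction between the two kinds of energy, neither on the level's own error. Worked on this step, the rule by the count of molecules gives 11.3 kcal/mol; computed: 7.2 kcal/mol; 4.1 kcal/mol apart, outside the count's margin of 1.4 kcal/mol. The class's rule, worked likewise: 15.1 kcal/mol less 7.7 kcal/mol gives 7.4 kcal/mol, 0.2 kcal/mol from the computed 7.2 kcal/mol, inside the class's margin of 1.2 kcal/mol; of the two the class's rule lands nearer.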